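`CC1(C)CC(=O)C[C@@]2(C)[C@H](c3ccsc3)[C:3](=[O:4])[C@H]3O[C@@]312.[RuH:5]<-1<-2<-3<-4<-5<-6([O]CC[NH:6]6C)<-[cH]6[c]1(C)[cH]2[c]3(C)[cH]4[c]56C`

Begin with the organic partner, and see where it is bound. You have a ketone, C3-O4, in a five-membered ring. That ring shares a bond with a cyclohexanone ring, an epoxide sits on one neighbour of C3, and a thienyl group sits on the other. Nothing ties C3 or O4 to the metal by a bond in the drawing, and the ruthenium complex stands beside the ketone as a separate molecule. Look at the whole step: `CC1(C)CC(=O)C[C@@]2(C)[C@H](c3ccsc3)[C:3](=[O:4])[C@H]3O[C@@]312.[RuH:5]<-1<-2<-3<-4<-5<-6([O]CC[NH:6]6C)<-[cH]6[c]1(C)[cH]2[c]3(C)[cH]4[c]56C>>CC1(C)CC(=O)C[C@@]2(C)[C@H](c3ccsc3)[C@H:3]([OH:4])[C@H]3O[C@@]312.[Ru:5]<-1<-2<-3<-4<-56([O]CC[N:6]6C)<-[c]6(C)[cH]1[c]2([cH]5[c]3([cH]64)C)C`. The step is the reduction of a carbonyl group by a ruthenium hydride and the amine bound beside it. Is the ketone alone, then? The two molecules form one complex at the start and at the end. OrbMol v2 (a neural network potential) produced both energies and geometries.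

What sits on the metal? The ligands on Ru5 at the start include mesitylene and an amino alkoxide. Arrows mark atoms through which ligands lend electrons to the metal, and neighbouring carbons with arrows are held side-on as one unit. You can read the rest straight off: the mesitylene ring holds Ru5 through its ring carbons, and N6, the amine end of the alkoxide ligand, bears a methyl group. Which atoms move? As the drawing has it, C3-H5 and O4-H6 form while Ru5-H5 and N6-H6 break. The finish still shows the mesitylene ring, the alkoxide and N6 on Ru5, and on the organic side the epoxide, the thienyl group and the ketone of the six-membered ring stand unchanged.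

What does the drawing leave open for you? Does one hydrogen cross ahead of the other, and what lies between the ends? Take the shape point by point. What can you say at the outset and at the finish? No bond lengths are given for the start and the end, as too few were checked. Now go to the saddle point. At the top C3-H5 measures 1.53 Å, and Ru5-H5 is 1.70 Å at the top. O4-H6 is 1.77 Å at the top, while N6-H6 is 1.03 Å at the top. O4-C3 is 1.25 Å at the top, and Ru5-N6 is 2.17 Å at the top. The angle Ru5-H5-C3 measures 152° at the top, and the angle N6-H6-O4 is 160° at the top. Which hydrogen is on the move there? The saddle point belongs to the move of the hydride, with the proton still on nitrogen. And beyond that saddle point? The path runs through to the alcohol, and it is less sure that no ion pair, with the hydride alone moved, lies on the way behind a saddle point of its own.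

Now turn to the energies. OrbMol v2 was fitted to ωB97M-V/def2-TZVPD, and a small network trained at this level on similar steps corrected its electronic energies. The electronic energies contain no zero-point energy, and a hydrogen moves in this step. Gas-phase electronic energy is meant, measured from the starting minimum. From that zero the step climbs over a barrier of 7.4 kcal/mol. One arrangement and conformer of the partners was followed, and a lower one may exist. And where does the step end? The second minimum sits 2.5 kcal/mol below the first.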